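Notes to self on `Br[C:9]#[N+:1][O-:5].O=C1CC[CH:2]=[C:7]1Br>>O=C1CC[C@H:2]2[O:5][N:1]=[C:9](Br)[C@@:7]12Br`. Start with what sits on the reacting atoms. In `Br[C:9]#[N+:1][O-:5]` the carbon C9 carries a bromine, N1 has the formal plus charge and O5 the formal minus. In `O=C1CC[CH:2]=[C:7]1Br` the alkene carbon C7 carries a bromine and is bonded to the carbonyl carbon, while C2 carries a hydrogen and a ring methylene. C9-C7 forms and O5-C2 forms, and the reacting atoms make a ring of five atoms at the transition state. C9-N1 drops to a double bond. C7-C2 drops to a single bond. In `O=C1CC[C@H:2]2[O:5][N:1]=[C:9](Br)[C@@:7]12Br` C7 ends up with four non-hydrogen neighbours.

A forecaster who saw only the structures expected both new bonds to close in one go. It reasoned that O5 should go to the alkene end most depleted by the carbonyl group. The forecaster thought that building the fully substituted C7 inside a conjugated enone would push the barrier up relative to a plain terminal alkene. It reasoned that the bromine on the nitrile oxide would keep that partner compact and reactive, so the cost should stay moderate. For the reaction energy the forecaster argued that two pi bonds would be traded for two sigma bonds, and it expected the packed new centre to temper the release.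

Convention before any energy: barriers are counted from the separated molecules; unless something else is named they are given in electronic energy, in the gas phase, at ωB97M-V/def2-TZVP//B3LYP-D3(BJ)/def2-SVP. The saddle point then has a barrier in electronic energy above the separated molecules at ωB97M-V/def2-TZVP//B3LYP-D3(BJ)/def2-SVP in the gas phase that comes to 9.6 kcal/mol. On that quantity, the blind forecast of 15.0 kcal/mol for the barrier in electronic energy above the separated molecules at ωB97M-V/def2-TZVP//B3LYP-D3(BJ)/def2-SVP in the gas phase came out 5.4 kcal/mol too high. The whole step comes with a -51.0 kcal/mol reaction energy in electronic energy between the separate, relaxed molecules of the two sides at ωB97M-V/def2-TZVP//B3LYP-D3(BJ)/def2-SVP in the gas phase. The blind forecast of -42.0 kcal/mol for the reaction energy in electronic energy between the separate, relaxed molecules of the two sides at ωB97M-V/def2-TZVP//B3LYP-D3(BJ)/def2-SVP in the gas phase came out 9.0 kcal/mol too high.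

Now the kinds of energy. With the vibrational ground level included, going from electronic energy to electronic energy with zero-point energy at B3LYP-D3(BJ)/def2-SVP in the gas phase moves the barrier, counted from the separated molecules, by 0.6 kcal/mol, which counts as about the same. The enthalpy of activation is the enthalpy of the transition state minus that of the starting point, meaning electronic energy plus zero-point and thermal terms. For this step going from electronic energy to enthalpy at B3LYP-D3(BJ)/def2-SVP in the gas phase moves the barrier, counted from the separated molecules, by 0.2 kcal/mol, which counts as about the same. Next in line, going from electronic energy to free energy (harmonic, 1 atm) at B3LYP-D3(BJ)/def2-SVP in the gas phase raises the barrier, counted from the separated molecules, by 13.3 kcal/mol. Treating the low modes differently, I get a barrier in free energy (low modes after Grimme, 1 atm) above the separated molecules at ωB97M-V/def2-TZVP//B3LYP-D3(BJ)/def2-SVP in the gas phase that comes to 23.0 kcal/mol. Changing the standard state leaves a barrier in free energy (low modes after Grimme, 1 M) above the separated molecules at ωB97M-V/def2-TZVP//B3LYP-D3(BJ)/def2-SVP in the gas phase that comes to 21.1 kcal/mol.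

Last question: from where do I count? The other starting point gives a barrier in electronic energy above the complex of the two partners at ωB97M-V/def2-TZVP//B3LYP-D3(BJ)/def2-SVP in the gas phase that comes to 17.0 kcal/mol. The free-energy version from there is a barrier in free energy (low modes after Grimme, 1 atm) above the complex of the two partners at ωB97M-V/def2-TZVP//B3LYP-D3(BJ)/def2-SVP in the gas phase that comes to 18.7 kcal/mol. As for the distance between the two zeros, counted from the complex of the two partners the barrier in electronic energy at B3LYP-D3(BJ)/def2-SVP in the gas phase is 9.0 kcal/mol higher than counted from the separated molecules. The depth of the complex is no sharp number here: in a double-zeta basis close partners borrow each other's basis functions, and that lowers both the complex and the transition state by a few kcal/mol against the separated molecules.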